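Look with me at the step as drawn, `CC(=O)c1ccc([N+:10](=[CH2:1])[CH-:7]/[CH:6]=[CH:2]\[CH3:3])cc1>>CC(=O)c1ccc([N:10]([CH3:1])/[CH:7]=[CH:6]\[CH:2]=[CH2:3])cc1`, and start with the groups at its reacting atoms. What sits on C1? Two hydrogens and N10, the latter joined to it by a double bond and carrying a formal positive charge. N10 also bears a phenyl ring with an acetyl group para to it, and it has a single bond to C7, a carbon with one hydrogen and a formal negative charge. At the far end of the molecule, C3 is a methyl carbon bonded to C2, and H3 is one of its three hydrogens. As drawn, from left to right, this step is a [1,6] shift of hydrogen from a methyl group, cis to the dipole on the far carbon of the vinyl group, to the methylene end of a vinyl azomethine ylide, giving an N-methyl-1-aminodiene.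

What links C7 to C3 in the reactant? A chain of four carbons: C7 is singly bonded to C6, C6 is doubly bonded to C2, and C2 is singly bonded to C3. C6 and C2 carry one hydrogen each.

Now, which bonds change on the way to the product? H3 passes from C3 to C1: H3-C3 breaks and H3-C1 forms. N10-C1 drops to a single bond, and C1 is a methyl carbon on the product side. C6-C7 rises to a double bond, C2-C6 drops to a single bond, and C3-C2 rises to a double bond, with C3 as a terminal methylene carbon. What about the formal charges? N10 and C7 carry none in the product. The C6-C7 double bond is drawn with N10 and C2 cis to each other.

The comparison is of electronic energies in the gas phase; reaction energies are differences between the reactant and the product, each at its lowest located minimum; the geometries come from B3LYP-D3(BJ)/def2-SVP and stay the same at both levels. For this step the calculation gives a reaction energy of -27.0 kcal/mol at B3LYP-D3(BJ)/def2-SVP and of -30.7 kcal/mol at ωB97M-V/def2-TZVP; that is a shift of -3.7 kcal/mol. Over 127 counted steps of this class, the shift has a median of -4.5 kcal/mol, eight of ten from -5.7 kcal/mol to -3.3 kcal/mol; this step is among those counted and lies inside that span. With a further step of this class in hand, the estimate of the reaction energy at ωB97M-V/def2-TZVP is the value at B3LYP-D3(BJ)/def2-SVP less 4.5 kcal/mol, give or take 1.2 kcal/mol, that span's farthest reach from its median; that margin is on the change of level alone. For this step the rule yields -27.0 kcal/mol less 4.5 kcal/mol, that is -31.5 kcal/mol; the value computed at ωB97M-V/def2-TZVP is -30.7 kcal/mol, a gap of 0.8 kcal/mol, inside the margin; taken over unchanged, the value at B3LYP-D3(BJ)/def2-SVP would lie 3.7 kcal/mol from the one at ωB97M-V/def2-TZVP.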